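`O=[C:4]=[C:8](F)F.CC[C:9]#[C:1]C[Si](C)(C)C`

Which bonds have to be made and broken among C8, C4, C9 and C1? Start from the drawing: `O=[C:4]=[C:8](F)F.CC[C:9]#[C:1]C[Si](C)(C)C>>CC[C:9]1=[C:1](C[Si](C)(C)C)[C:4](=O)[C:8]1(F)F`. The step drawn here, read from left to right, is a [2+2] cycloaddition of a ketene with an alkyne to a cyclobutenone.

What do you have on the left? One partner is difluoroketene, a chain of oxygen, C4 and C8 joined by two double bonds, with two fluorines on C8. The other partner is an alkyne, with a triple bond between C9 and C1. An ethyl group sits on C9. On C1 sits a trimethylsilylmethyl group, whose methylene carbon links C1 to the silicon.

And on the right? You have one molecule, a cyclobutenone with a four-membered carbon ring. Which bonds are new? There are two: C8-C9 forms, joining the carbon with the fluorines to the carbon with the ethyl group, and C4-C1 forms, joining the carbonyl carbon to the carbon with the silicon-bearing group. Which bonds are gone? As drawn, no bond breaks outright, but two bonds lose order. C8-C4 drops to a single bond, and C1-C9 drops from a triple to a double bond. What has become of C4, C9 and C1 in the ring? C4 is now a ketone carbon, and C9 and C1 are the two alkene carbons.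

Both reaction energies are differences between the separate, relaxed molecules of the two sides, product side less reactant side; the geometries, the harmonic frequencies and the energies all come from one level, B3LYP-D3(BJ)/def2-SVP in the gas phase; throughout this class two molecules become one. In electronic energy the reaction energy is -78.3 kcal/mol, with zero-point energy -74.1 kcal/mol: this step's correction comes to +4.2 kcal/mol. Every vibration keeps some energy even at absolute zero, its zero-point energy, and the correction is the change of that energy; where two molecules join, part of their translation and rotation turns into new vibrations, which add to the product side's zero-point energy. Over 30,156 computed steps of every class in which two molecules become one (up to 28 non-hydrogen atoms), the middle one of the corrections is +4.5 kcal/mol; four in five stay between +3.4 kcal/mol and +5.6 kcal/mol; for a step whose class is not counted, that gives the rule by the count of molecules: electronic reaction energy plus 4.5 kcal/mol, margin 1.1 kcal/mol. That count is mostly of cycloadditions, though, and a whole class of any kind can lie outside its margin. Counting this class alone, 108 steps give a median correction of +3.9 kcal/mol, four in five between +3.4 kcal/mol and +5.1 kcal/mol; this step lies inside that range. The class's rule gives a further step's reaction energy with zero-point energy as its electronic reaction energy plus 3.9 kcal/mol, and its margin is 1.2 kcal/mol, that range's farthest reach from its median, which covers at least four in five of the counted steps; both margins are on the correction between the two kinds of energy, neither on the level's own error. Here the rule by the count of molecules yields -73.8 kcal/mol and the calculation -74.1 kcal/mol: a gap of 0.3 kcal/mol, inside that rule's margin of 1.1 kcal/mol. Worked with the class's median, -78.3 kcal/mol plus 3.9 kcal/mol comes to -74.4 kcal/mol, which lies 0.3 kcal/mol from the computed -74.1 kcal/mol, inside the class's margin of 1.2 kcal/mol; on this step neither rule is the closer.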